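Read as drawn, `C1CC1[C:5](=[CH2:8])/[CH:3]=[CH:9]\[CH3:6]>>C1CC1/[C:5]([CH3:8])=[CH:3]/[CH:9]=[CH2:6]` carries a single substituent on its reacting carbons: the cyclopropyl group on C5. The reactant is a conjugated diene, with one double bond between C8 and C5, a second between C3 and C9, and a single bond linking C5 to C3. C8 is a methylene end. C5, an inner carbon of the diene, holds the cyclopropyl group and no hydrogen. C3 and C9 each carry one hydrogen. On C9 stands a methyl group, whose carbon is C6, and H6 is one of its three hydrogens. Around the double bond between C3 and C9, C5 and C6 are drawn on the same side.

The step drawn here, read from left to right, is a [1,5]-sigmatropic hydrogen shift.

The five labelled carbons C8, C5, C3, C9 and C6 form an unbranched chain, and H6 passes from one end of that chain to the other. H6-C8 forms and H6-C6 breaks, so one bond to hydrogen is made and one is lost. Along the chain, each carbon-carbon link changes its order. C6-C9 rises to a double bond, and C3-C5 rises to a double bond. C9-C3 drops to a single bond, and C5-C8 drops to a single bond. No carbon-carbon connection is made or severed: the skeleton keeps its atoms in the same sequence.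

The product is again a conjugated diene, now with its double bonds between C5 and C3 and between C9 and C6. C6 has become a methylene end, and C8 has become a methyl group on C5. C5 therefore holds two groups besides C3: that methyl group and the cyclopropyl group, and it now stands at a terminus of the diene. Around the double bond between C3 and C5, C9 is drawn on the same side as C8, with the cyclopropyl group on the other side. The cyclopropyl group itself is a three-membered ring of unlabelled carbons, and its bonds stay as drawn on both sides of the arrow.

A bond's progress is the share made of its change in Wiberg bond order from end to end of the path; the energies, electronic, in the gas phase, at B3LYP-D3(BJ)/def2-SVP, count from the minimum at the reactant end of the path.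

The step has a barrier of 32.3 kcal/mol and a reaction energy of -0.9 kcal/mol.

At the saddle point H6-C8 measures 1.44 Å (bond order 0.46) and H6-C6 measures 1.43 Å (bond order 0.47).

On the mean the two forming and breaking bonds have come 50% of their way at the saddle point; the 508 steps of its class computed alike show a median of 49%, eight of ten between 47% and 51%: this step lies at the upper edge of that span, within a point of its end.

Halved at the median of their reaction energies, -3.4 kcal/mol, these steps show a median of 49% at the saddle points of the half with the lower reaction energies and of 50% in the other half: within a point of each other: in this class the two halves do not part; this step is of the half with the higher reaction energies.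

Beside two other classes computed alike, from the most downhill on, each with its median reaction energy and the median of how far the bonds have come at its saddle points: a 1,3-dipolar cycloaddition of a sulfine (a thiocarbonyl oxide) to an alkyne, 405 steps: -57.5 kcal/mol, 30%; a Claisen-type [3,3]-sigmatropic rearrangement of an allyl vinyl or allyl aryl ether, sulfide or amine, 2,117 steps: -16.3 kcal/mol, 44%; this step's class, 508 steps: -3.4 kcal/mol, 49%.

Within 2 points of the median of this step's class: there lie eight of ten or more of its steps, and so much a next step of the class has to allow for. At the more reliable ωB97M-V/def2-TZVP the median reaction energy for the 1,3-dipolar cycloaddition of a sulfine to an alkyne would be about -50 kcal/mol in place of -57.5 kcal/mol.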